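Hydrogen member: `[CH:6]#[N+:5][CH2-:9].C/[N:3]=[CH:8]/CCC#N>>C[N:3]1[CH2:9][N:5]=[CH:6][C@@H:8]1CCC#N`

Methyl member: `C[C:6]#[N+:5][CH2-:9].C/[N:3]=[CH:8]/CCC#N>>C[C:6]1=[N:5][CH2:9][N:3](C)[C@H:8]1CCC#N`

One class holds both reactions shown: taken from left to right as drawn, either one is a 1,3-dipolar cycloaddition of a nitrile ylide to an imine.

Same in both: the imine partner `C/[N:3]=[CH:8]/CCC#N`, with a double bond between N3 and C8, a methyl group on N3, and on C8 a chain of two methylene units ending in a cyano group. Beside it on the left-hand side stands the nitrile ylide, `[CH:6]#[N+:5][CH2-:9]` in the hydrogen member and `[CH2-:9][N+:5]#[C:6]C` in the methyl member. Its three-atom chain runs from C6 through N5, which has the positive formal charge, to C9, the methylene end with the negative formal charge. The right-hand side is one neutral molecule, `C[N:3]1[CH2:9][N:5]=[CH:6][C@@H:8]1CCC#N` for the hydrogen member and `C[C:6]1=[N:5][CH2:9][N:3](C)[C@H:8]1CCC#N` for the methyl member, and each contains a five-membered ring. Two bonds are new in both: C6-C8 and C9-N3. C8-N3 drops to a single bond. The ylide's carbon-nitrogen triple bond is a double bond on the right-hand side. The one changed group is the group on C6: a hydrogen atom in the hydrogen member, a methyl group in the methyl member. It sits directly on C6, an atom whose bonds change, on the left-hand side as the ylide's end carbon and on the right-hand side as a ring carbon.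

Which member has the lower, that is the more negative, reaction energy is said only for differences above 1.0 kcal/mol; either member's reaction energy is a difference between the separate, relaxed molecules of the two sides: right-hand side less left-hand side; what is compared throughout is the reaction energy at B3LYP-D3(BJ)/def2-SVP in the gas phase; structures are not part of the comparison: reactants and products are those of B3LYP-D3(BJ)/def2-SVP, and so are the harmonic frequencies; the conditions behind a free energy are an ideal gas at 1 atm for each molecule, and 298.15 K; a product that is one molecule has less free motion than the two reactants had, and only the free energy counts that loss of entropy.

In electronic energy, -60.3 kcal/mol is computed as the reaction energy of the hydrogen member, -63.2 kcal/mol as that of the methyl member; the methyl member's reaction energy is the lower of the two, by 2.9 kcal/mol.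

In free energy the hydrogen member shows a reaction energy of -41.2 kcal/mol, the methyl member one of -43.5 kcal/mol: the methyl member is lower in reaction energy by 2.3 kcal/mol.

The difference, the methyl member's reaction energy less the hydrogen member's, is itself a reaction energy: that of a formal exchange, the methyl member's reaction run forwards and the hydrogen member's run backwards.

The hydrogen member's reaction energy shifts by +19.1 kcal/mol between electronic energy and free energy; the methyl member's shifts by +19.7 kcal/mol; the difference reads -2.9 kcal/mol in electronic energy and -2.3 kcal/mol in free energy and so changes by 0.6 kcal/mol.

The count for this class covers 41 pairs built from 41 reactions: the median sizes are 19.2 kcal/mol for the shift of a reaction energy and 0.3 kcal/mol for the change of a difference; in eight pairs out of ten the change stays at 0.5 kcal/mol or less; for the 35 pairs that can be ranked in electronic energy, the ranking in free energy is the same in 32, reversed in none and too close to call in 3; this pair is part of that count.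

If the pair is a new one of this class, take the difference as it stands in electronic energy and use that value in free energy: eight pairs out of ten stay within 0.5 kcal/mol; of the 35 ranked pairs the ranking survives in 32; the 0.3 kcal/mol of a difference compares with 19.2 kcal/mol for a reaction energy on its own: at least double; what is measured is the change of the kind of energy, not the error of the harmonic treatment.

The rule, applied to this pair, misses by 0.6 kcal/mol, outside the 0.5 kcal/mol allowed; the ranking is the same both times: the methyl member lies lower in electronic energy and in free energy.

How often such an estimate holds was counted on some computed cases of the class; for further cases it may hold less often.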